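Trace the path of the reaction `C/[CH:4]=[N:3]\C[C@@H:7](C)[O:8]O>>C[C@@H:4]([N:3]1C[C@H:7]1C)[O:8]O` and give its barrier.

The bonds change in a ring of four atoms: C4, N3, C7 and O8. In the reactant C4 carries a methyl group and a hydrogen and is doubly bonded to N3. N3 is joined through a methylene carbon to C7, which carries a second methyl group, a hydrogen and O8, and O8 is bonded to a further oxygen that bears the hydrogen of the hydroperoxide group. Reading across the arrow, C7-N3 forms, C4-O8 forms and C7-O8 breaks, and C4-N3 drops to a single bond. Two bonds form and one breaks. C4 and C7 are the two carbons that trade partners: C4 gives up its second bond to N3 and takes O8, and C7 gives up O8 and takes N3. The product has a three-membered ring of one nitrogen and two carbons, with a methyl group on one ring carbon; the ring nitrogen carries the carbon that bears the hydroperoxide group.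

What remains open is where the transition state lies on this path, how high it stands and in what order the bonds change. Two conventions serve throughout this answer. For the energies, barriers are counted from the minimum at the reactant end of the path; unless something else is named they are given in electronic energy, in the gas phase, at B3LYP-D3(BJ)/def2-SVP. For the bonds, the bond orders are of Wiberg's kind, in the IAO basis and the charges are IAO charges.

Look now at the three bonds C7-N3, C4-O8 and C7-O8. The calculation finds that at 50% of the stretch of the path in which the bonds change the electronic energy at B3LYP-D3(BJ)/def2-SVP in the gas phase is 68.5 kcal/mol above the minimum at the reactant end of the path, with C7-N3 at 2.21 Å (bond order 0.31), C4-O8 at 1.58 Å (0.68), C7-O8 at 2.06 Å (0.36).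

Where does the transition state lie? The transition state lies at 53% of the stretch of the path in which the bonds change, and judged by how far the bond changes have come, the transition state is central. The height of the transition state comes out as a barrier of 68.6 kcal/mol in electronic energy above the minimum at the reactant end of the path at B3LYP-D3(BJ)/def2-SVP in the gas phase. Beside it stands a barrier of 71.4 kcal/mol in electronic energy above the minimum at the reactant end of the path at ωB97M-V/def2-TZVP//B3LYP-D3(BJ)/def2-SVP in the gas phase.

Do the bonds change together or one after the other? Along the path C7-N3 lags behind C4-O8, and along the path C7-N3 lags behind C7-O8. In numbers, C4-O8 is half changed at 35% of the stretch of the path in which the bonds change, C7-O8 is half changed at 42% of that stretch and C7-N3 is half changed at 62% of that stretch. Along the path the bonds change in one stage.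

The pair to look at then is N3 and C7, the atoms that close the ring of the product. At 97% of the stretch of the path in which the bonds change the electronic energy at B3LYP-D3(BJ)/def2-SVP in the gas phase is 44.2 kcal/mol above the minimum at the reactant end of the path, with C7-N3 at 1.69 Å (bond order 0.84), C4-O8 at 1.45 Å (0.90), C7-O8 at 2.40 Å (0.04). The point at 97% of that stretch is not the path's end: its energy stands 22.9 kcal/mol above the minimum at the product end of the path. The step has a reaction energy of 21.3 kcal/mol in electronic energy between the minima at the two ends of the path at B3LYP-D3(BJ)/def2-SVP in the gas phase.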